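Here is the step as drawn, with the reacting atoms labelled: `CO[C+]([CH:7]=[CH2:9])[C:1](C)=[CH2:2]>>COC1=[C:1](C)[CH2:2][CH2:9][CH+:7]1`. Start with what sits on those atoms. C1 carries a methyl group and is bonded to the carbon that bears the methoxy group and the formal positive charge. C2 is a bare methylene end, doubly bonded to C1. On the other side of the charged carbon stands C7, which carries one hydrogen and is doubly bonded to C9, and C9 is a second bare methylene end. The methoxy group sits on the carbon between C1 and C7, next to both of them, and the methyl group sits directly on C1. Neither methylene end bears a substituent. Read along the chain, the reactant is an open run of five carbons: C2, C1, the methoxy carbon, C7, C9, with a double bond on each side of the charged centre. The product is `COC1=C(C)CC[CH+]1`, a ring with a methoxy group, a methyl group and a positive charge on it.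

As drawn, from left to right, this step is a 4 pi electrocyclic ring closure of a pentadienyl cation.

Now follow the bonds on the drawing. The two methylene ends join, and C9-C2 forms. That is the one new bond of the step, and nothing breaks outright. C9-C7 drops to a single bond. C1-C2 drops to a single bond. The open chain has become a ring of five carbons. Walking round that ring from C1 gives C2, C9, C7 and the methoxy carbon, then back to C1, so the two former methylene ends now stand side by side as ring members. In the product as drawn, a double bond joins C1 to the methoxy carbon, which places the methyl group and the methoxy group on the two ends of one double bond. The formal positive charge now stands on C7, which keeps its hydrogen and is bonded to C9 and to the methoxy carbon. The oxygen of the methoxy group stays outside the ring. Reactant and product carry the same atoms and the same single positive charge, so the drawing describes an isomerisation of one cation into another.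

Energies are electronic, at B3LYP-D3(BJ)/def2-SVP in the gas phase, counted from the minimum at the reactant end of the path; how far a bond has come means the share made of its change in Wiberg bond order between the path's two ends. 14.8 kcal/mol up to the saddle point, -12.9 kcal/mol from end to end of the path. At the saddle point C9-C2 measures 2.16 Å (bond order 0.41). The forming bond has come 39% of its way at the saddle point; the 180 steps of its class computed alike show a median of 29%, eight of ten between 21% and 43%: this step lies inside that span. Of these steps the half with a reaction energy of -21.1 kcal/mol or under has its saddle points at a median of 25%, the other half at 38%: in this class the bonds have come less far at the saddle points of the more downhill steps; this step is of the less downhill half. Three classes computed alike, in the order of their median reaction energies, each with that median and with the median of how far the bonds have come at its saddle points: 78 steps of the kind an oxidation of a sulfide or thiophene at sulfur by a peracid: -41.9 kcal/mol, 26%; this step's own class, 180 steps: -21.1 kcal/mol, 29%; 386 steps of the kind a cheletropic loss of carbon monoxide from a cyclic ketone to a diene: +28.9 kcal/mol, 58%. Eight of ten or more of the steps of this step's class keep within 14 points of its median; allow for as much on a next step of the class; less far the more downhill that next step is. At the more reliable ωB97M-V/def2-TZVP the median reaction energy for the oxidation of a sulfide or thiophene at sulfur by a peracid would be about -52 kcal/mol in place of -41.9 kcal/mol.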